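`N#Cc1ccc([N:3]=[N+:1]=[N-:7])cc1.CC(=O)[C:6](C)=[CH2:2]`

Look at the ring of five atoms in which the bonds change: N3, N1, N7, C6 and C2. Here is the reaction as drawn: `N#Cc1ccc([N:3]=[N+:1]=[N-:7])cc1.CC(=O)[C:6](C)=[CH2:2]>>CC(=O)[C@@:6]1(C)[N:7]=[N:1][N:3](c2ccc(C#N)cc2)[CH2:2]1`. The step drawn here, read from left to right, is a 1,3-dipolar cycloaddition of an azide to an alkene.

Read the two sides and you can name the changes yourself. On the left, N3, N1 and N7 make up the azide chain, with N3 attached to the aromatic ring that carries the cyano group. C2 and C6 are the two ends of the alkene, and C6 carries a methyl group and an acetyl group. On the right, N3-C2 is a new bond, N7-C6 is a new bond, and the ring is closed. C2-C6 drops to a single bond, and so does N3-N1. The shape of the transition state is s-cis: the non-reacting carbonyl group on C6 has its oxygen on the same side of its bond to C6 as the double bond C2-C6.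

What is open? How high does the saddle point stand above the two molecules? And when you say "the barrier", which of several numbers do you mean?

Let us fix the terms: the level is ωB97M-V/def2-TZVP//B3LYP-D3(BJ)/def2-SVP in the gas phase, the energies are given in electronic energy and a barrier is counted from the separated molecules, unless something else is named. In those terms, the climb comes out as a barrier of 18.0 kcal/mol above the separated molecules, in electronic energy at ωB97M-V/def2-TZVP//B3LYP-D3(BJ)/def2-SVP in the gas phase.

Now walk through the kinds of energy in turn. Zero-point energy is the vibrational energy that a molecule keeps even in its lowest vibrational state. Bring it in and the calculation has a barrier of 19.0 kcal/mol above the separated molecules, in electronic energy with zero-point energy at ωB97M-V/def2-TZVP//B3LYP-D3(BJ)/def2-SVP in the gas phase. The barrier, counted from the separated molecules, moves by 1.0 kcal/mol when electronic energy with zero-point energy takes the place of electronic energy at B3LYP-D3(BJ)/def2-SVP in the gas phase: the two values count as about the same.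

Next, enthalpy. Here you meet a barrier of 18.6 kcal/mol above the separated molecules, in enthalpy at ωB97M-V/def2-TZVP//B3LYP-D3(BJ)/def2-SVP in the gas phase. The barrier, counted from the separated molecules, moves by 0.6 kcal/mol when enthalpy takes the place of electronic energy at B3LYP-D3(BJ)/def2-SVP in the gas phase: the two values count as about the same.

What happens with free energy? You now read a barrier of 31.4 kcal/mol above the separated molecules, in free energy (harmonic, 1 atm) at ωB97M-V/def2-TZVP//B3LYP-D3(BJ)/def2-SVP in the gas phase. Put as a shift, the barrier, counted from the separated molecules, rises by 13.4 kcal/mol when free energy (harmonic, 1 atm) takes the place of electronic energy at B3LYP-D3(BJ)/def2-SVP in the gas phase.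

How much hangs on the low modes? Treat them after Grimme and the saddle point stands at a barrier of 32.7 kcal/mol above the separated molecules, in free energy (low modes after Grimme, 1 atm) at ωB97M-V/def2-TZVP//B3LYP-D3(BJ)/def2-SVP in the gas phase.

Last comes the standard state. With harmonic modes you get a barrier of 29.5 kcal/mol above the separated molecules, in free energy (harmonic, 1 M) at ωB97M-V/def2-TZVP//B3LYP-D3(BJ)/def2-SVP in the gas phase. With low modes after Grimme you get a barrier of 30.8 kcal/mol above the separated molecules, in free energy (low modes after Grimme, 1 M) at ωB97M-V/def2-TZVP//B3LYP-D3(BJ)/def2-SVP in the gas phase.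

Where does the step lead? The step shows a -26.3 kcal/mol reaction energy between the minima at the two ends of the path, in electronic energy at ωB97M-V/def2-TZVP//B3LYP-D3(BJ)/def2-SVP in the gas phase. It shows a -21.3 kcal/mol reaction energy between the minima at the two ends of the path, in electronic energy at B3LYP-D3(BJ)/def2-SVP in the gas phase.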